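Take the bonds that have to be made and broken in this reaction: `[BH3-:8][NH3+:5].FC(F)(F)/[N:9]=[CH:1]/c1ccccc1>>[BH2:8][NH2:5].FC(F)(F)[NH:9][CH2:1]c1ccccc1`. The step drawn here, read from left to right, is a transfer of two hydrogens from an amine borane to an imine. Two bonds form, H5-N9 and H8-C1, and two break, H5-N5 and B8-H8. What do you see on the left of the arrow? One molecule, `[BH3-:8][NH3+:5]`, is the amine borane: B8 and N5 are joined directly, B8 carries three hydrogens and a formal negative charge, and N5 carries three hydrogens and a formal positive charge. Of those six hydrogens, two are named here after the atoms they start on, H8 on B8 and H5 on N5, and these are the two that travel. The imine, `FC(F)(F)/[N:9]=[CH:1]/c1ccccc1`, has a double bond between C1 and N9. C1 carries one hydrogen and a phenyl ring, a ring of six carbons; N9 carries a trifluoromethyl group and no hydrogen. No bond to the phenyl ring or to the trifluoromethyl group changes. Where does each hydrogen go? H5 starts on N5 and ends on N9. H8 starts on B8 and ends on C1. The two hydrogens leave neighbouring atoms of the amine borane and arrive on neighbouring atoms of the imine, and C1-N9 drops to a single bond. On the right of the arrow, `FC(F)(F)[NH:9][CH2:1]c1ccccc1` is the amine: C1 now bears two hydrogens and the phenyl ring, and N9 bears the former H5 and the trifluoromethyl group. In `[BH2:8][NH2:5]`, B8 and N5 each bear two hydrogens, and the formal charges are gone. The drawing keeps a single line between B8 and N5 on both sides of the arrow. On geometries from B3LYP-D3(BJ)/def2-SVP throughout: electronic energies in the gas phase, with barriers from the complex of the two partners. Counted from the separated molecules this step's barrier at B3LYP-D3(BJ)/def2-SVP is 1.5 kcal/mol: the two first bind to a complex 11.0 kcal/mol below them, and it is from that complex that the climb to the saddle point starts; so the barriers here count from it. The depth of the complex is no sharp number here: in a double-zeta basis close partners borrow each other's basis functions, and that lowers both the complex and the transition state by a few kcal/mol against the separated molecules. This step's barrier is 12.5 kcal/mol at B3LYP-D3(BJ)/def2-SVP and 16.1 kcal/mol at ωB97M-V/def2-TZVP: it moves by +3.6 kcal/mol. Eight of ten of the 55 steps of its class computed alike show a move between +2.9 kcal/mol and +5.0 kcal/mol, with a median of +3.9 kcal/mol: this step lies inside that span. Add the class's median to a barrier at B3LYP-D3(BJ)/def2-SVP: in eight of ten or more of these steps the sum lay within 1.1 kcal/mol of the barrier at ωB97M-V/def2-TZVP; on a next step of the class allow for as much. This step's own sum, 16.4 kcal/mol, misses its barrier at ωB97M-V/def2-TZVP by 0.3 kcal/mol: within the allowance; with nothing added the two barriers lie 3.6 kcal/mol apart; this step is one of the 55 steps counted.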